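`C[CH:8]=[N+:6]=[N-:4].FC(F)[C:5]#[CH:9]>>C[C@@H:8]1[N:6]=[N:4][CH:9]=[C:5]1C(F)F`

`[CH2:8]=[N+:6]=[N-:4].FC(F)[C:5]#[CH:9]>>FC(F)[C:5]1=[CH:9][N:4]=[N:6][CH2:8]1`

Each of the two reactions drawn here, read from left to right, is a 1,3-dipolar cycloaddition of a diazo compound to an alkyne.

Both the methyl member and the hydrogen member use the same alkyne: C5 carries the difluoromethyl group, C9 carries one hydrogen, and C5-C9 is drawn as a triple bond. The other partner in each is a diazo compound with the chain C8, N6, N4, in which N6 bears the formal positive charge and N4 the formal negative charge. In both reactions two new bonds form, C8-C5 and N4-C9, and no bond breaks as drawn. C8-N6 drops to a single bond, and C5-C9 is drawn double in the products. The one group that differs stands on C8, an atom of a new bond: the methyl member has a methyl group there beside one hydrogen, the hydrogen member a second hydrogen. Each product is a ring of five atoms, C8, N6, N4, C9 and C5, with C5 still carrying the difluoromethyl group; in the methyl member C8 is a stereocentre, drawn as one configuration.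

The energies in both media rest on the geometries optimised in the gas phase; a barrier means, for both members, the height above the separated molecules; all barriers here are electronic energies from one level, B3LYP-D3(BJ)/def2-SVP; a gap is called only where it is larger than 1.0 kcal/mol.

In the gas phase the calculation gives 6.2 kcal/mol for the methyl member and 7.1 kcal/mol for the hydrogen member, a gap of 0.9 kcal/mol: too close to call.

The barriers in a conductor-like polarizable continuum model of acetonitrile are 7.5 kcal/mol for the methyl member and 9.0 kcal/mol for the hydrogen member: the methyl member has the lower one, by 1.5 kcal/mol.

The change from the gas phase to the conductor-like model of acetonitrile moves the methyl member's barrier by +1.3 kcal/mol and the hydrogen member's by +1.9 kcal/mol; the gap between the two, counted as the hydrogen member's barrier less the methyl member's, changes from +0.9 kcal/mol to +1.5 kcal/mol, by 0.6 kcal/mol.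

For the 326 pairs counted in this class, which 312 reactions make up, barriers move by 1.5 kcal/mol in the median, gaps by 0.6 kcal/mol, each taken without its sign; in eight of ten pairs the gap moves by 1.4 kcal/mol at most; the order that is called in the gas phase, in 225 pairs, stands in the conductor-like model of acetonitrile in 203, is turned round in 1 and is too close to call in 21; this pair is one of those counted.

Where a further pair of the class comes in, what the gap is in the gas phase serves as the estimate in the conductor-like model of acetonitrile, and 1.4 kcal/mol is what eight of ten keep within; a barrier by itself moves by 1.5 kcal/mol in the median, at least twice as far as a gap (0.6 kcal/mol); these numbers are on the change of medium alone, not on how true the continuum model is.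

Here the gap moves by 0.6 kcal/mol and so lies within the 1.4 kcal/mol that eight of ten keep; and an order that cannot be called in the gas phase is called in the conductor-like model of acetonitrile: the lower barrier is the methyl member's.

How often such an estimate holds was counted on some computed cases of the class; for further cases it may hold less often.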